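Which groups sit on the reacting atoms can be read straight from the drawing: `C[N+:6]([B-:2](F)(F)[CH2:8][C:9](c1ccncc1)=[CH2:7])=[CH2:3]>>C[N:6]([B:2](F)F)[CH2:3][CH2:7][C:9](c1ccncc1)=[CH2:8]`. On the left, B2 carries two fluorines and is bonded to N6 and to the methylene C8. C8 is bonded to C9, which bears a pyridine ring and the terminal methylene C7. N6 carries a methyl group and a double bond to the methylene C3; the drawing puts a formal positive charge on N6 and a formal negative charge on B2.

Which bonds must change? C7-C3 forms and C8-B2 breaks. In the same step N6-C3 drops to a single bond, C7-C9 drops to a single bond, and C9-C8 rises to a double bond. The pyridine ring stays on C9 and the methyl group stays on N6.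

As drawn, from left to right, this step is a transfer of the allyl group from boron to the imine carbon within the adduct of an allylborane with an imine, over a ring of six, giving an aminoborane.

At the saddle point the reacting atoms form a ring of six atoms, a chair.

How high is the barrier, and what is the energy of the step as a whole? The saddle point and the minima on both sides were optimised at B3LYP-D3(BJ)/def2-SVP in the gas phase. The level is B3LYP-D3(BJ)/def2-SVP in the gas phase, the energies are given in electronic energy and a barrier is counted from the reactant at its lowest located minimum, unless something else is named. The calculation gives a barrier of 4.4 kcal/mol at B3LYP-D3(BJ)/def2-SVP in the gas phase, in electronic energy, above the reactant at its lowest located minimum. Across the step stands a -23.5 kcal/mol reaction energy at B3LYP-D3(BJ)/def2-SVP in the gas phase, in electronic energy, between the reactant and the product, each at its lowest located minimum.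

Every other level here is a single point on those geometries. What happens when the dispersion term is taken off, at B3LYP/def2-SVP? That single point returns a barrier of 4.2 kcal/mol at B3LYP/def2-SVP//B3LYP-D3(BJ)/def2-SVP in the gas phase, in electronic energy, above the reactant at its lowest located minimum. Beside it stands a -23.9 kcal/mol reaction energy at B3LYP/def2-SVP//B3LYP-D3(BJ)/def2-SVP in the gas phase, in electronic energy, between the reactant and the product, each at its lowest located minimum. At B3LYP-D3(BJ)/def2-SVP, in electronic energy, the D3(BJ) dispersion term moves the barrier, counted from the reactant at its lowest located minimum, by 0.2 kcal/mol: the two values count as about the same.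

What does a different name on the same basis set bring? ωB97X-D/def2-SVP keeps the basis set of the geometry's level. Here the calculation arrives at a barrier of 7.0 kcal/mol at ωB97X-D/def2-SVP//B3LYP-D3(BJ)/def2-SVP in the gas phase, in electronic energy, above the reactant at its lowest located minimum. Next to it comes a -25.7 kcal/mol reaction energy at ωB97X-D/def2-SVP//B3LYP-D3(BJ)/def2-SVP in the gas phase, in electronic energy, between the reactant and the product, each at its lowest located minimum. From B3LYP-D3(BJ)/def2-SVP to ωB97X-D/def2-SVP//B3LYP-D3(BJ)/def2-SVP the barrier, counted from the reactant at its lowest located minimum, rises by 2.6 kcal/mol; both barriers are in electronic energy in the gas phase.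

What of the two levels on the second basis set? Take PBE0-D3(BJ)/def2-TZVP to begin with. This single point yields a barrier of 3.6 kcal/mol at PBE0-D3(BJ)/def2-TZVP//B3LYP-D3(BJ)/def2-SVP in the gas phase, in electronic energy, above the reactant at its lowest located minimum. With it goes a -24.7 kcal/mol reaction energy at PBE0-D3(BJ)/def2-TZVP//B3LYP-D3(BJ)/def2-SVP in the gas phase, in electronic energy, between the reactant and the product, each at its lowest located minimum. From B3LYP-D3(BJ)/def2-SVP to PBE0-D3(BJ)/def2-TZVP//B3LYP-D3(BJ)/def2-SVP the barrier, counted from the reactant at its lowest located minimum, moves by 0.8 kcal/mol: the two values count as about the same; both barriers are in electronic energy in the gas phase.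

There remains M06-2X/def2-TZVP. Its single point yields a barrier of 7.9 kcal/mol at M06-2X/def2-TZVP//B3LYP-D3(BJ)/def2-SVP in the gas phase, in electronic energy, above the reactant at its lowest located minimum. With it goes a -24.4 kcal/mol reaction energy at M06-2X/def2-TZVP//B3LYP-D3(BJ)/def2-SVP in the gas phase, in electronic energy, between the reactant and the product, each at its lowest located minimum. From B3LYP-D3(BJ)/def2-SVP to M06-2X/def2-TZVP//B3LYP-D3(BJ)/def2-SVP the barrier, counted from the reactant at its lowest located minimum, rises by 3.5 kcal/mol; both barriers are in electronic energy in the gas phase.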